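`O=c1o[cH:8][cH:2][cH:3][cH:1]1.C1CC1[CH:7]=[CH2:6]>>O=C1O[C@@H:8]2[CH:2]=[CH:3][C@H:1]1[C@@H:7](C1CC1)[CH2:6]2`

`O=c1o[cH:8][cH:2][cH:3][cH:1]1.N#Cc1ccc([CH:7]=[CH2:6])cc1>>N#Cc1ccc([C@@H:7]2[C@H:1]3C(=O)O[C@H:8]([CH:2]=[CH:3]3)[CH2:6]2)cc1`

The pair shown is made of two reactions of a single class: from left to right as drawn, a Diels-Alder reaction of a 2-pyrone with an alkene each time.

Same in the cyclopropyl member and the 4-cyanophenyl member: the left-hand side pairs the pyrone, a six-membered ring holding one ring oxygen and a carbonyl carbon, with an alkene that carries one group. Labels, for my later self: C1 is the pyrone carbon bonded to the carbonyl carbon, and the ring runs on through C3 and C2 to C8, which is bonded to the ring oxygen. On the alkene, C6 is the methylene end and C7 is the carbon bearing the group. The right-hand side of each reaction is a single molecule, a bridged bicycle with C1 and C8 as its bridgeheads. Two bonds are new there: C1-C7 forms and C8-C6 forms. Nothing is drawn as breaking, so no link between two atoms is gone. Three bonds lose their double-bond status: C1-C3 drops to a single bond, C2-C8 drops to a single bond, and C7-C6 drops to a single bond. C3-C2 rises to a double bond.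

One group is changed: a cyclopropyl ring in the cyclopropyl member, a 4-cyanophenyl ring in the 4-cyanophenyl member. On the left it stands on C7, an alkene carbon next to C6. On the right it stands on C7 again, now a ring carbon bonded to both C1 and C6. Either way the group sits directly on an atom whose bonds change. In the 4-cyanophenyl member, the cyano group sits para to the ring carbon bonded to C7.

Both reaction energies are defined alike: the difference between the separate, relaxed molecules of the two sides, with the left-hand side subtracted; reaction energies are ranked with their signs, the more negative being the lower, and not ranked at 1.0 kcal/mol or less apart; gas phase and electronic energy are common to the four reaction energies; the same structures, those optimised at B3LYP-D3(BJ)/def2-SVP, are used at both levels.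

The cyclopropyl member has a reaction energy of -27.1 kcal/mol at M06-2X/def2-TZVP, the 4-cyanophenyl member one of -24.6 kcal/mol; the two differ by 2.5 kcal/mol, with the cyclopropyl member the lower.

The reaction energies at ωB97M-V/def2-TZVP are -30.7 kcal/mol (the cyclopropyl member) and -28.6 kcal/mol (the 4-cyanophenyl member); the two differ by 2.1 kcal/mol, with the cyclopropyl member the lower.

The difference, the 4-cyanophenyl member's reaction energy less the cyclopropyl member's, is what a formal exchange would cost or give: the 4-cyanophenyl member's reaction forwards together with the cyclopropyl member's backwards.

The shifts from M06-2X/def2-TZVP to ωB97M-V/def2-TZVP are -3.6 kcal/mol (the cyclopropyl member) and -4.0 kcal/mol (the 4-cyanophenyl member); with its sign, the difference is +2.5 kcal/mol before and +2.1 kcal/mol after the change, 0.4 kcal/mol apart.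

In this class, where 178 pairs of 125 reactions are counted, this change of level shifts a reaction energy by 3.9 kcal/mol and the difference within a pair by 0.3 kcal/mol, median sizes; in eight pairs out of ten the difference changes by at most 0.5 kcal/mol; for the 116 pairs that can be ranked at M06-2X/def2-TZVP, the ranking at ωB97M-V/def2-TZVP is the same in 104, reversed in none and too close to call in 12; this pair is part of that count.

If a further pair from the class is to be judged, estimate the difference at ωB97M-V/def2-TZVP by the one at M06-2X/def2-TZVP; eight times out of ten the two lie within 0.5 kcal/mol; in 104 of the 116 ranked pairs the lower member stays the same; one reaction energy alone shifts by 3.9 kcal/mol in the median, at least double the 0.3 kcal/mol of a difference; whether either level is right in itself, these counts do not say.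

Carried over unchanged, this pair's difference would be off by 0.4 kcal/mol, within the 0.5 kcal/mol allowed; the cyclopropyl member stays the lower member, at M06-2X/def2-TZVP and at ωB97M-V/def2-TZVP.

How often such an estimate holds was counted on some computed cases of the class; for further cases it may hold less often.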